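The question: in the step `C[Si](C)(C)C[C:4](/[CH:2]=[C:3](/C)[O:1][SiH3:7])=[O:8]>>C[Si](C)(C)C/[C:4](=[CH:2]/[C:3](C)=[O:1])[O:8][SiH3:7]`, where O8-Si7 has to be made and O1-Si7 has to be broken, what happens at the reacting atoms, and what barrier does the calculation give for the step?

The step drawn here, read from left to right, is a 1,5-shift of a silyl group between the two oxygens of a silyl enol ether of a 1,3-dicarbonyl compound.

The reactant has a chain of three carbons, C3, C2 and C4, that links two oxygens. O1 stands on C3 and holds the silyl group, whose silicon, Si7, bears three hydrogens besides O1. O8 is the carbonyl oxygen on C4 and carries no silicon. C3 also bears a methyl group and is joined to C2 by a double bond. C2 bears one hydrogen. C4 also bears a methylene group, and that methylene is joined to a trimethylsilyl group. The silicon of the trimethylsilyl group takes no part in any bond change: Si7 is the one silicon that changes its oxygen. As drawn, C4 and O1 stand on the same side of the C2-C3 double bond, and the methyl group on C3 stands opposite C4.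

Si7 has to leave O1 and attach to O8. O8-Si7 forms and O1-Si7 breaks. Four further bonds along the chain change order: C3-O1 rises to a double bond, C2-C3 drops to a single bond, C4-C2 rises to a double bond, and O8-C4 drops to a single bond.

In the product, O8 bears Si7 and C3 is a ketone carbon with its methyl group. As drawn, C3 and O8 stand on the same side of the new C4-C2 double bond.

Both barriers are electronic energies in the gas phase, counted from the reactant at its lowest located minimum, on geometries from B3LYP-D3(BJ)/def2-SVP. From B3LYP-D3(BJ)/def2-SVP to ωB97M-V/def2-TZVP this step's barrier goes from 4.3 kcal/mol to 4.5 kcal/mol: by +0.2 kcal/mol. In its class, 96 steps computed alike, the same change comes to +0.1 kcal/mol in the median and to between -0.4 kcal/mol and +0.6 kcal/mol in eight of ten: this step lies inside that span. Between B3LYP-D3(BJ)/def2-SVP and ωB97M-V/def2-TZVP the class's median move is small, +0.1 kcal/mol: on a next step of this class computed alike it is the allowance that counts: 0.5 kcal/mol around the barrier at B3LYP-D3(BJ)/def2-SVP with the median added, as in eight of ten or more of these steps. For this step the sum is 4.4 kcal/mol and the barrier at ωB97M-V/def2-TZVP 4.5 kcal/mol: 0.1 kcal/mol apart, within the allowance; taken as it is, the barrier at B3LYP-D3(BJ)/def2-SVP misses that at ωB97M-V/def2-TZVP by 0.2 kcal/mol; this step is itself among the 96 steps counted.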